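One bond has to be made and one broken in `Cl[B-:9](Cl)([CH2:2][CH:3]=[CH2:7])[N+:5](C1OCCO1)=[CH2:6]>>Cl[B:9](Cl)[N:5](C1OCCO1)[CH2:6][CH2:7][CH:3]=[CH2:2]`. C7-C6 forms. C2-B9 breaks. As drawn, from left to right, this step is a transfer of the allyl group from boron to the imine carbon within the adduct of an allylborane with an imine, over a ring of six, giving an aminoborane. In the reactant as drawn, B9 carries two chlorine atoms, the carbon C2 and the nitrogen N5, and formal charges stand on both B9 and N5. N5 is double-bonded to the methylene carbon C6 and also bears a five-membered ring with two oxygen atoms. C2 is joined to C3, and C3 is double-bonded to the terminal carbon C7. The allyl group thus reaches C6 through C7, the end that is not bound to boron. In the same step, C3-C2 rises to a double bond, while C7-C3 and N5-C6 each drop to a single bond. The product carries no formal charges, and its B9 holds two chlorine atoms and N5. At the transition state the reacting atoms form a ring of six, a chair.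

How high does the saddle point stand above the reactant? From where is that height counted, and how far does it move when the level of theory or the medium changes? Unless something else is named, barriers are counted from the reactant at its lowest located minimum and given in electronic energy, in the gas phase, at ωB97M-V/def2-TZVP//B3LYP-D3(BJ)/def2-SVP. For this saddle point the calculation gives a barrier that comes to 6.2 kcal/mol above the reactant at its lowest located minimum, in electronic energy at ωB97M-V/def2-TZVP//B3LYP-D3(BJ)/def2-SVP in the gas phase. The path also offers a starting point of its own at its reactant end. From there the climb comes out as a barrier that comes to 6.2 kcal/mol above the minimum at the reactant end of the path, in electronic energy at ωB97M-V/def2-TZVP//B3LYP-D3(BJ)/def2-SVP in the gas phase.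

The next question concerns the level of theory. With the saddle point and the minima on both sides kept as optimised at B3LYP-D3(BJ)/def2-SVP, the barrier in electronic energy above the reactant at its lowest located minimum in the gas phase comes to 3.8 kcal/mol at B3LYP-D3(BJ)/def2-SVP, 3.0 kcal/mol at B3LYP-D3(BJ)/6-31G(d), 5.3 kcal/mol at B3LYP-D3(BJ)/def2-TZVP, 1.5 kcal/mol at PBE0-D3(BJ)/def2-SVP and 6.2 kcal/mol at ωB97M-V/def2-TZVP. Shifts against the geometry's own level come next. With B3LYP-D3(BJ)/def2-SVP as the reference, B3LYP-D3(BJ)/6-31G(d)//B3LYP-D3(BJ)/def2-SVP moves the barrier, counted from the reactant at its lowest located minimum, by no more than 0.8 kcal/mol, in electronic energy in the gas phase: the two values count as about the same. In the next comparison, with B3LYP-D3(BJ)/def2-SVP as the reference, B3LYP-D3(BJ)/def2-TZVP//B3LYP-D3(BJ)/def2-SVP gives a barrier, counted from the reactant at its lowest located minimum, that is 1.5 kcal/mol higher, in electronic energy in the gas phase. A change of functional brings a further case: with B3LYP-D3(BJ)/def2-SVP as the reference, PBE0-D3(BJ)/def2-SVP//B3LYP-D3(BJ)/def2-SVP gives a barrier, counted from the reactant at its lowest located minimum, that is 2.3 kcal/mol lower, in electronic energy in the gas phase.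

Last comes the medium, in four continuum treatments of two solvents. For the first solvent, the barrier, counted from the reactant at its lowest located minimum, moves by 0.7 kcal/mol on the way from the gas phase into a conductor-like polarizable continuum model of acetonitrile, at B3LYP-D3(BJ)/def2-SVP, in electronic energy: the two values count as about the same. Its second treatment adds another value: the barrier, counted from the reactant at its lowest located minimum, moves by 0.8 kcal/mol on the way from the gas phase into the SMD (solvation model based on density) continuum model of acetonitrile, at B3LYP-D3(BJ)/def2-SVP, in electronic energy: the two values count as about the same. The other solvent enters next: the barrier, counted from the reactant at its lowest located minimum, moves by 0.4 kcal/mol on the way from the gas phase into a conductor-like polarizable continuum model of toluene, at B3LYP-D3(BJ)/def2-SVP, in electronic energy: the two values count as about the same. Its second treatment closes the series: the barrier, counted from the reactant at its lowest located minimum, moves by 0.3 kcal/mol on the way from the gas phase into the SMD (solvation model based on density) continuum model of toluene, at B3LYP-D3(BJ)/def2-SVP, in electronic energy: the two values count as about the same.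

Where does the step lead? The step has a -23.7 kcal/mol reaction energy between the minima at the two ends of the path, in electronic energy at B3LYP-D3(BJ)/def2-SVP in the gas phase. The path shows a -23.8 kcal/mol reaction energy between the minima at the two ends of the path, in electronic energy at ωB97M-V/def2-TZVP//B3LYP-D3(BJ)/def2-SVP in the gas phase.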